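The groups on and next to the reacting atoms can be read off the step as drawn: `C[N+:6](=[CH2:9])[C-:2](C#N)[C:3](C1CC1)=[O:1]>>C[N:6]1[CH2:9][O:1][C:3](C2CC2)=[C:2]1C#N`. As drawn, from left to right, this step is a ring closure of an acyl azomethine ylide to a 4-oxazoline. The reactant, `[CH2:9]=[N+:6](C)[C-:2](C#N)[C:3](=[O:1])C1CC1`, bears a formal positive charge on N6 and a formal negative charge on C2. N6 carries a methyl group and is doubly bonded to C9, a methylene end with two hydrogens and no other substituent. C2, the neighbour of N6, carries the cyano group and is joined to C3. C3 is the carbonyl carbon, doubly bonded to O1, and it bears the cyclopropyl group. The product, `C[N:6]1[CH2:9][O:1][C:3](C2CC2)=[C:2]1C#N`, is neutral, and its new ring has five members. Its ring atoms, in order, are N6, C9, O1, C3 and C2. The one new bond is C9-O1, between the carbonyl oxygen and the methylene end, and it closes the ring. No bond is lost outright. N6-C9 drops to a single bond, C3-O1 drops to a single bond and C2-C3 rises to a double bond. N6 now has three single bonds, to the methyl group, C9 and C2. The energies are electronic, in the gas phase; both levels are run on one set of geometries, from B3LYP-D3(BJ)/def2-SVP; each reaction energy is taken between the reactant and the product, each at its lowest located minimum. This step's reaction energy reads -6.4 kcal/mol at M06-2X/def2-TZVP and -7.9 kcal/mol at ωB97M-V/def2-TZVP: the reaction energy shifts by -1.5 kcal/mol. Among the 55 steps counted for this class, the median shift is -1.2 kcal/mol and eight of ten fall between -1.5 kcal/mol and -0.7 kcal/mol; among those counted, this step lies at the lower end of that span. As to a further step of the class, take 1.2 kcal/mol off its reaction energy at M06-2X/def2-TZVP to estimate the one at ωB97M-V/def2-TZVP, with a margin of 0.5 kcal/mol, that span's farthest reach from its median; the margin is on the shift between the two levels alone, not on how accurate either level is. Applied to this step, the rule turns -6.4 kcal/mol into -7.6 kcal/mol (less 1.2 kcal/mol), where ωB97M-V/def2-TZVP gives -7.9 kcal/mol, 0.3 kcal/mol away, inside the margin; taken over unchanged, the value at M06-2X/def2-TZVP would lie 1.5 kcal/mol from the one at ωB97M-V/def2-TZVP.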